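`CC[N:9]=[N+:1]=[N-:5].COC(=O)[C:2]#[C:7]C(F)(F)F`

An ethyl group sits on N9, one end of the nitrogen chain N9, N1, N5 in the azide `CC[N:9]=[N+:1]=[N-:5]`, and N5 at the other end bears no substituent. In the alkyne `COC(=O)[C:2]#[C:7]C(F)(F)F`, the triple bond C7-C2 carries a different group at each end: C2 bears a methyl ester group through its carbonyl carbon, and C7 bears a trifluoromethyl group. Neither alkyne carbon carries a hydrogen. The step as drawn is `CC[N:9]=[N+:1]=[N-:5].COC(=O)[C:2]#[C:7]C(F)(F)F>>CC[n:9]1[n:1][n:5][c:2](C(=O)OC)[c:7]1C(F)(F)F`. As drawn, from left to right, this step is a 1,3-dipolar cycloaddition of an azide to an alkyne. The azide is drawn with double bonds N9-N1 and N1-N5, a formal positive charge on N1 and a formal negative charge on N5, and the molecule as a whole is neutral. The azide supplies three nitrogens to the reacting atoms, and the alkyne supplies two carbons. Two bonds form, each joining one end of the nitrogen chain to one alkyne carbon. The new bond N9-C7 joins the ethyl-bearing nitrogen to the carbon with the trifluoromethyl group, and the new bond N5-C2 joins the unsubstituted nitrogen to the carbon with the ester group. No bond breaks. At the saddle point the reacting atoms form a ring of five atoms. The product `CC[n:9]1[n:1][n:5][c:2](C(=O)OC)[c:7]1C(F)(F)F` contains a new five-membered ring with three adjacent nitrogens and two adjacent carbons, and it carries no formal charges. In this ring N9 bears the ethyl group, C7 the trifluoromethyl group and C2 the ester group, while N1 and N5 bear no substituent. On geometries from B3LYP-D3(BJ)/def2-SVP throughout: electronic energies in the gas phase, with barriers from the separated molecules. At B3LYP-D3(BJ)/def2-SVP this step's barrier is 5.6 kcal/mol, at ωB97M-V/def2-TZVP 11.1 kcal/mol: a move by +5.5 kcal/mol. That move has a median of +5.8 kcal/mol in its class (125 steps computed alike) and runs from +5.1 kcal/mol to +6.7 kcal/mol in eight of ten: this step lies inside that span. In eight of ten or more of these steps the class's median, added to the barrier at B3LYP-D3(BJ)/def2-SVP, gave the barrier at ωB97M-V/def2-TZVP to within 0.9 kcal/mol: on a next step of the class computed alike allow for that much. For this step too the sum came within the allowance: 11.4 kcal/mol, 0.3 kcal/mol from its barrier at ωB97M-V/def2-TZVP.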